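`C[Si](C)(C)C[n:1]1[n:4][c:5](C)[o:2][c:9]1=O>>C[Si](C)(C)C[N-:1][N+:4]#[C:5]C.O=[C:9]=[O:2]`

`C[c:5]1[n:4][n:1](-c2ccc(Cl)cc2)[c:9](=O)[o:2]1>>C[C:5]#[N+:4][N-:1]c1ccc(Cl)cc1.O=[C:9]=[O:2]`

The two reactions drawn here belong to one class: read from left to right, each is a loss of carbon dioxide from a 1,3,4-oxadiazol-2(3H)-one to a nitrile imine.

What stays the same in the (trimethylsilyl)methyl member and the 4-chlorophenyl member is the five-membered ring and what happens to it. Going round the ring, N1 carries the varied group and is bonded to N4, N4 is double-bonded to C5, C5 carries a methyl group and is bonded to O2, O2 is bonded to the carbonyl carbon C9, and C9 closes the ring back to N1. Two ring bonds break, C5-O2 and N1-C9, and no new bond forms between atoms that were apart. The ring comes apart into two molecules. C9-O2 rises to a double bond, and C9 leaves with O2 and its carbonyl oxygen as carbon dioxide. The other product is the open chain of C5, N4 and N1: a triple bond joins C5 to N4, N4 carries a positive formal charge, N1 carries a negative one, and the methyl group stays on C5.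

The one group that is changed sits directly on N1, a reacting atom: N1-C9 is one of the two bonds that break. In the (trimethylsilyl)methyl member, a methylene carbon joins N1 to a silicon bearing three methyl groups. In the 4-chlorophenyl member, N1 is bonded directly to a benzene ring, with chlorine on the ring carbon opposite the one bonded to N1.

Both kinds of energy are asked on one set of geometries, optimised at B3LYP-D3(BJ)/def2-SVP, with the harmonic frequencies from there; a gap is called only where it is larger than 1.0 kcal/mol; the two barriers have one kind of zero: the reactant at its lowest located minimum; the level and the medium stay the same throughout: B3LYP-D3(BJ)/def2-SVP, in the gas phase; a free energy here means 298.15 K and an ideal gas at 1 atm for every molecule.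

For the (trimethylsilyl)methyl member the barrier in electronic energy is 55.0 kcal/mol, for the 4-chlorophenyl member it is 54.1 kcal/mol: 0.9 kcal/mol apart, and so too close to call.

In free energy the barrier is 50.6 kcal/mol for the (trimethylsilyl)methyl member and 48.2 kcal/mol for the 4-chlorophenyl member: the two lie 2.4 kcal/mol apart, and the 4-chlorophenyl member has the lower barrier.

With the change of the kind of energy the (trimethylsilyl)methyl member's barrier moves by -4.4 kcal/mol and the 4-chlorophenyl member's by -5.9 kcal/mol: the gap (the 4-chlorophenyl member's barrier less the (trimethylsilyl)methyl member's) goes from -0.9 kcal/mol to -2.4 kcal/mol and so moves by 1.5 kcal/mol.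

Taking the counted pairs of the class together, 86 pairs of 41 reactions, a gap moves by 0.5 kcal/mol in the median where a barrier moves by 5.6 kcal/mol (sizes alone), and by 1.2 kcal/mol or less in eight pairs of ten; where the gap is called in electronic energy, in 29 pairs, the order holds in free energy in 28, turns in none and is too close to call in 1; this pair is one of those counted.

For a further pair of this class, the gap in electronic energy stands for the gap in free energy, give or take 1.2 kcal/mol in eight cases of ten; the barriers themselves move at least twice as far: 5.6 kcal/mol in the median against 0.5 kcal/mol; how true the harmonic treatment is lies outside these numbers.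

The gap of this pair moves by 1.5 kcal/mol, which lies beyond the 1.2 kcal/mol of eight in ten; the order of the two is too close to call in electronic energy and called in free energy, with the 4-chlorophenyl member the lower.

How often such an estimate holds was counted on some computed cases of the class; for further cases it may hold less often.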